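`CC(C)(CC#N)[C:2]#[CH:7].C[BH:9]C>>CC(C)(CC#N)/[CH:2]=[CH:7]/[B:9](C)C`

`CC(C)(F)[C:2]#[CH:7].C[BH:9]C>>CC(C)(F)/[CH:2]=[CH:7]/[B:9](C)C`

The pair shown is made of two reactions of a single class: from left to right as drawn, a hydroboration of an alkyne by a free monomeric borane, boron and hydrogen adding to one side over four centres each time.

One swap separates the two: the cyanomethyl member carries a cyanomethyl group where the fluoro member carries a fluoro group. The left-hand side of each reaction has two molecules: a terminal alkyne, with C2 triple-bonded to the end carbon C7, and dimethylborane, whose boron B9 holds H9 and two methyl groups. The right-hand side of each has one molecule, with boron on a carbon-carbon double bond. The bond changes are the same for both members. C7-B9 is a new bond, and C2-H9 is a new bond. B9-H9 is lost. C7-C2 is a triple bond on the left-hand side and a double bond on the right-hand side. Now for the swapped group. It sits on none of C2, C7 and B9. On both sides of the arrow it stands on the carbon bonded to C2, which places it next to an atom whose bonds change. In the fluoro member, fluorine is bonded straight to that carbon. In the cyanomethyl member, a methylene carbon is bonded to it, and the cyano group stands on that methylene carbon.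

For both members the reaction energy is taken between the separate, relaxed molecules of the two sides, right-hand side less left-hand side; the four numbers rest on the structures optimised at B3LYP-D3(BJ)/def2-SVP; lower means more negative or less positive, and a lower member is named only where the two differ by more than 1.0 kcal/mol; what is compared throughout is the electronic reaction energy in the gas phase. At B3LYP-D3(BJ)/def2-SVP the reaction energy of the cyanomethyl member is -54.2 kcal/mol and that of the fluoro member -57.5 kcal/mol; the difference comes to 3.3 kcal/mol, and the lower value belongs to the fluoro member. Taken at B3LYP-D3(BJ)/def2-TZVP, the reaction energy is -49.9 kcal/mol in the cyanomethyl member's case and -52.7 kcal/mol in the fluoro member's; the fluoro member's reaction energy is the lower of the two, by 2.8 kcal/mol. The fluoro member's reaction energy less the cyanomethyl member's equals the energy of an exchange on paper, in which the fluoro member's reaction runs forwards and the cyanomethyl member's backwards. From B3LYP-D3(BJ)/def2-SVP to B3LYP-D3(BJ)/def2-TZVP, +4.3 kcal/mol is the shift of the cyanomethyl member's reaction energy and +4.8 kcal/mol that of the fluoro member's; the difference was -3.3 kcal/mol and becomes -2.8 kcal/mol: a change of 0.5 kcal/mol. From 50 reactions of this class 75 pairs were formed and counted: a reaction energy shifts by 4.6 kcal/mol in the median, a difference by 0.3 kcal/mol (sizes only); eight in ten differences change by 0.7 kcal/mol at most; of 50 pairs with a lower member at B3LYP-D3(BJ)/def2-SVP, that member is still the lower at B3LYP-D3(BJ)/def2-TZVP in 50, the other one in none, and the call is too close in none; this pair was itself counted. If the pair is a new one of this class, the difference at B3LYP-D3(BJ)/def2-SVP is kept as the estimate at B3LYP-D3(BJ)/def2-TZVP, with 0.7 kcal/mol either way covering eight cases out of ten; in 50 of the 50 ranked pairs the lower member stays the same; for a single reaction energy the median shift is 4.6 kcal/mol, two times the difference's 0.3 kcal/mol or more; the accuracy of either level is not what these counts test. In this pair the difference changes by 0.5 kcal/mol, within the rule's 0.7 kcal/mol; and the fluoro member keeps the lower reaction energy from B3LYP-D3(BJ)/def2-SVP to B3LYP-D3(BJ)/def2-TZVP.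

How often such an estimate holds was counted on some computed cases of the class; for further cases it may hold less often.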